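`C=CC[N+:6](=[CH2:4])[O-:5].COC(=O)O[CH:7]=[CH2:3]`

Seeing the two structures side by side, the forecaster thought at once of a ring closure in which a three-atom unit adds across a carbon-carbon double bond. The three-atom unit is C4, N6 and O5, with the formal positive charge on N6 and the formal negative charge on O5. The double bond is C7-C3, and C7 carries the carbonate oxygen while C3 is a plain methylene end. To put names on them: partner A is `C=CC[N+:6](=[CH2:4])[O-:5]`, which bears C4, O5 and N6, and partner B is `[CH2:3]=[CH:7]OC(=O)OC`, which bears C3 and C7. The product, `C=CC[N:6]1[CH2:4][C@@H:7](OC(=O)OC)[CH2:3][O:5]1`, has a ring made of these five atoms, with the allyl group still on N6 and the carbonate group on C7.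

The forecaster reasoned that C4 would be the electrophilic end of the three-atom unit and O5 the nucleophilic end. It thought that the oxygen on C7 would push the alkene toward reacting as a nucleophile through C3. To the forecaster, joining C3 to O5 and C7 to C4 was therefore the less natural pairing of ends. It reasoned also that the carbonyl of the carbonate would take back some of what the oxygen gives, so that the alkene should be only moderately activated. From these points the forecaster expected a barrier somewhat above that of an ideally matched case of this kind.

On geometry, the forecaster argued that neither new bond would have a strongly dominant orbital interaction behind it. It expected bond making at the unsubstituted C3 to be slightly more advanced, so that O5-C3 should be the shorter contact. C4-C7 was expected to be the longer one, since the forecaster thought that it would gain less from orbital overlap at the carbon that bears the carbonate. As for where the saddle point would lie, the forecaster reasoned that it should sit roughly midway along the path.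

Now to the calculation, geometry to begin with. The reacting atoms form a ring of five atoms at the saddle point, and the approach is the exo one. In the optimised structure the carbon-carbon contact shows a C4-C7 distance of 2.15 Å at the transition state. For this contact, the forecast of 2.25 Å for C4-C7 came out 0.10 Å too long, which counts as a hit. The carbon-oxygen contact comes with an O5-C3 distance of 2.09 Å. The forecast of 2.10 Å for O5-C3 came out 0.01 Å too long, which counts as a hit. For scale, the finished ring has a C4-C7 distance of 1.55 Å at the product end of the path and an O5-C3 distance of 1.43 Å.

How far have the bonds come at the saddle point? A word on terms: by bond order is meant the Wiberg bond order in the IAO basis, by charge the IAO charge, at B3LYP-D3(BJ)/def2-SVP. The two new bonds can be set side by side: the bond order of C4-C7 at the transition state, 0.40, and that of O5-C3, 0.38, are about the same. The bonds already present in the two molecules have moved as well, and the saddle point has a C4-N6 bond order of 1.36 at the transition state, a C7-C3 bond order of 1.49 and an N6-O5 bond order of 1.22. The two forming bonds have made 40% of their change in bond order on average. As to the place of the saddle point on the path, the blind forecast that the transition state would be central holds: the saddle point is central.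

What remains is the height of the climb. The convention is this: what follows is electronic energy at ωB97M-V/def2-TZVP on geometries from B3LYP-D3(BJ)/def2-SVP in the gas phase wherever nothing else is named, with each barrier counted from the separated molecules. The ring closure itself comes with a reaction energy in electronic energy between the separate, relaxed molecules of the two sides at ωB97M-V/def2-TZVP//B3LYP-D3(BJ)/def2-SVP in the gas phase that comes to -36.3 kcal/mol. The choice of method matters for the climb: with the saddle point and the minima on both sides kept as optimised at B3LYP-D3(BJ)/def2-SVP, the barrier in electronic energy above the separated molecules in the gas phase comes to 8.4 kcal/mol at B3LYP-D3(BJ)/def2-SVP, 13.2 kcal/mol at B3LYP-D3(BJ)/def2-TZVP, 7.1 kcal/mol at PBE0-D3(BJ)/def2-SVP, 13.5 kcal/mol at ωB97X-D/6-311+G(d,p) and 13.4 kcal/mol at ωB97M-V/def2-TZVP. On the height, the blind forecast of 16.0 kcal/mol for the barrier in electronic energy above the separated molecules at ωB97M-V/def2-TZVP//B3LYP-D3(BJ)/def2-SVP in the gas phase came out 2.6 kcal/mol too high.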